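`C[C:6]1=[C:1](N)C[C:4](=O)[O:9]1`

Exam question: which bonds change in the rearrangement of one molecule drawn here, and how far is the barrier of this step corrected? The ring of four reacting atoms at the saddle point, C1, C4, O9 and C6, belongs to the step `C[C:6]1=[C:1](N)C[C:4](=O)[O:9]1>>C[C:6](=[O:9])[C:1]1(N)C[C:4]1=O`. In this step a carbon-carbon bond forms, a carbon-oxygen bond breaks, a carbon-oxygen single bond becomes a double bond and a carbon-carbon double bond becomes a single bond; the steps of its class, steps that start from one molecule, taken from a public data set and computed anew, all share this pattern of bonds between the same elements. The sorting looks at the changing bonds and at which of them share an atom, at nothing beyond in the molecule; the members hold up to 10 non-hydrogen atoms. In the reactant a five-membered ring runs through C6, C1, a methylene carbon, C4 and O9. C6 and C1 carry the double bond of that ring, with a methyl group on C6 and an amino group on C1. C4 is the carbonyl carbon of a cyclic ester, bonded to the methylene carbon and to the ring oxygen O9, and O9 links it to C6. C4-O9 breaks, and the five-membered ring opens there. The new bond C4-C1 forms. C6-O9 rises to a double bond, and C6-C1 drops to a single bond. New in the product is a three-membered ring of C1, C4 and the methylene carbon, a cyclopropanone with its carbonyl group at C4. C1 now bears the amino group and an acetyl group, whose carbonyl carbon is C6 and whose oxygen is O9. The two barriers are taken from the minimum at the reactant end of the path; one level serves throughout, B3LYP-D3(BJ)/def2-SVP, for geometries and harmonic frequencies too; free energies are for an ideal gas at 1 atm, 298.15 K; in this class one molecule passes through the saddle point. Three terms lead from the electronic barrier to the free energy of activation: zero-point energy, thermal enthalpy, and minus the temperature times the entropy, each as a change. The electronic barrier of this step, 54.6 kcal/mol, becomes 51.1 kcal/mol in free energy: the correction amounts to -3.5 kcal/mol. One molecule keeps its translation and nearly all its rotation: the entropy term alone comes to -1.2 kcal/mol. -1.8 kcal/mol is the median correction over 79 of the class's steps, and -3.5 kcal/mol to -0.3 kcal/mol holds four in five of them; the step told here lies at the lower end of that range. To estimate a further step of this class, take 1.8 kcal/mol off its electronic barrier and expect to be within 1.7 kcal/mol, as for at least four in five counted steps. Checked on this step itself: 52.8 kcal/mol from the rule, 51.1 kcal/mol from the calculation, a distance of 1.7 kcal/mol, inside the margin.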